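`CC(C)(N)C1C[CH:3]=[CH:1]1.O=[CH2:5]`

Two bonds have to be made here, C1-H5 and C3-C5, and one has to go, C5-H5. The alkene partner is `CC(C)(N)C1C[CH:3]=[CH:1]1`, a four-membered carbon ring that carries an amine-bearing side chain on one ring carbon and holds its double bond between C3 and C1. The other partner is `O=[CH2:5]`, whose carbonyl carbon C5 bears the hydrogen H5. In the product, `CC(C)(N)C1C[CH:3]([CH:5]=O)[CH2:1]1`, C5 sits on C3 as an aldehyde group and the former H5 sits on the neighbouring C1. C3-C1 drops to a single bond. The whole change, written out, is `CC(C)(N)C1C[CH:3]=[CH:1]1.O=[CH2:5]>>CC(C)(N)C1C[CH:3]([CH:5]=O)[CH2:1]1`.

The atoms that take part are C1, C3, C5 and H5, and at the transition state they close a ring of four atoms. What a bench chemist wants to know from such a picture is plain enough. Where on the path does the top of the hill lie? How high is it? And does the carbon-carbon bond go in step with the hydrogen transfer, or does one run ahead of the other?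

Two conventions come before any number. For the energies, unless something else is named, an energy here is an electronic energy at B3LYP-D3(BJ)/def2-SVP in the gas phase, and a barrier is counted from the complex of the two partners. For the bonding, charges are IAO charges and bond orders are Wiberg bond orders in the IAO basis.

Now walk the path from the reactant end. The thing to look at on the way up is how close C5 stands to C3, and whether H5 still belongs to C5. 28% into the stretch of the path in which the bonds change, the electronic energy at B3LYP-D3(BJ)/def2-SVP in the gas phase stands at 29.0 kcal/mol above the complex of the two partners; C1-H5 is 2.00 Å long (bond order 0.02), C3-C5 is 1.97 Å long (0.30), C5-H5 is 1.13 Å long (0.86).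

The next place to stop is the top itself. There the same three distances are worth reading again, with an eye on H5, which sits between its old carbon and its new one. 53% into that stretch the energy stands at 43.4 kcal/mol; C1-H5 is 1.65 Å long (bond order 0.22), C3-C5 is 1.77 Å long (0.61), C5-H5 is 1.24 Å long (0.63).

That point is the saddle point of the step: the transition state comes at 53% of the stretch of the path in which the bonds change.

How high is the hill, then? Along this path the calculation gives a 43.4 kcal/mol barrier in electronic energy above the complex of the two partners at B3LYP-D3(BJ)/def2-SVP in the gas phase. A single-point energy on the same geometries yields a 44.9 kcal/mol barrier in electronic energy above the complex of the two partners at ωB97M-V/def2-TZVP//B3LYP-D3(BJ)/def2-SVP in the gas phase.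

What remains is the question of sequence among the bonds. Two comparisons are settled, both against the new carbon-carbon bond. For the bond that H5 leaves, along the path C5-H5 lags behind C3-C5. For the bond that H5 makes, along the path C1-H5 lags behind C3-C5.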